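What does the step `O[C:3]([C:4](=[O:1])[NH:8]O)=[CH2:7]>>O[C:3](=[C:4]=[O:1])[CH2:7][NH:8]O` do to its bonds, and what correction and margin apply to its barrier? N8-C7 has to be made and N8-C4 has to be broken. The steps classed with this one are steps that start from one molecule, taken from two public data sets and computed anew; they share one pattern of bonds with it: a carbon-nitrogen bond forms, a carbon-nitrogen bond breaks, a carbon-carbon single bond becomes a double bond and a carbon-carbon double bond becomes a single bond. The class takes in which changing bonds share an atom and leaves out all else in a structure; in size the members go up to 9 non-hydrogen atoms. The reactant is an open chain. C7 is a methylene end, joined by a double bond to C3. C3 carries a hydroxy group and is joined by a single bond to C4. C4 is the carbon of an amide group: it holds O1 by a double bond and N8 by a single bond. N8 carries one hydrogen and a hydroxy group. The two carbon-carbon bonds of the chain change as well: C3-C7 drops to a single bond and C4-C3 rises to a double bond. The product is a ketene, in which C4 bears O1 and C3, each by a double bond. C7 is now a methylene carbon between C3 and N8, and N8 has C7 as its one carbon neighbour. At the saddle point, four of the five labelled atoms form a ring, and the other labelled atom lies outside it. In this class one molecule passes through the saddle point; its barriers here are measured from the minimum at the reactant end of the path, at B3LYP-D3(BJ)/def2-SVP, gas phase, on that level's own geometries and harmonic frequencies. No vibration is ever at rest; what all of them keep at absolute zero is the zero-point energy, and its change enters the barrier. This step's barrier is 63.3 kcal/mol in electronic energy and 62.1 kcal/mol with zero-point energy: a correction of -1.2 kcal/mol. Counted over 165 of the class's steps, the correction has a median of -1.8 kcal/mol; the middle four fifths reach from -2.9 kcal/mol to -1.1 kcal/mol; the step told here lies inside that range. Taking 1.8 kcal/mol off the electronic barrier of each of these steps gave the one with zero-point energy to within 1.1 kcal/mol in at least four cases in five: the margin to keep. Tried on this step: 63.3 kcal/mol with 1.8 kcal/mol taken off comes to 61.5 kcal/mol; the calculation gives 62.1 kcal/mol: 0.6 kcal/mol off, inside the margin.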